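`CC[C:3](C)=[N+:2]=[N-:8].CCO[C:1]#[CH:6]`

C3, the carbon end of the diazo compound, bears a methyl group and an ethyl group and has no hydrogen. It is doubly bonded to N2, which carries a formal positive charge, and N2 is doubly bonded to the terminal N8, which carries a formal negative charge. In the alkyne, C1 bears an ethoxy group through its oxygen, while C6 bears a hydrogen, so the triple bond stands at the end of the chain. The reaction as drawn is `CC[C:3](C)=[N+:2]=[N-:8].CCO[C:1]#[CH:6]>>CCO[C:1]1=[CH:6][C@@:3](C)(CC)[N:2]=[N:8]1`. As drawn, from left to right, this step is a 1,3-dipolar cycloaddition of a diazo compound to an alkyne.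

The chain C3, N2, N8 offers two ends, and the pair C1, C6 offers two ends. C3 joins the hydrogen-bearing C6, so C3-C6 is a new bond. N8 joins the ethoxy-bearing C1, so N8-C1 is a new bond. These two bonds form in the same step, and between the atoms already joined, none breaks as drawn. C3-N2 drops to a single bond, and C6-C1 drops to a double bond. N2 and N8 are joined by a double bond in both drawings. The bonds to the methyl, ethyl and ethoxy groups and to the hydrogen on C6 stay as drawn.

The product holds a new five-membered ring of C1, C6, C3, N2 and N8. C3 now bears four different neighbours, methyl, ethyl, N2 and C6, and is drawn as one configuration of a stereocentre, and the formal charges on N2 and N8 are gone.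

Geometries from B3LYP-D3(BJ)/def2-SVP; on them electronic energies in the gas phase, barriers from the separated molecules. Between B3LYP-D3(BJ)/def2-SVP and B3LYP-D3(BJ)/def2-TZVP this step's barrier moves by +2.8 kcal/mol: from 8.4 kcal/mol to 11.2 kcal/mol. Its class, 226 steps computed alike, has a median of +2.8 kcal/mol for that change, with eight of ten from +1.8 kcal/mol to +4.6 kcal/mol: this step lies inside that span. Add the class's median to a barrier at B3LYP-D3(BJ)/def2-SVP: in eight of ten or more of these steps the sum lay within 1.8 kcal/mol of the barrier at B3LYP-D3(BJ)/def2-TZVP; on a next step of the class allow for as much. On this step itself 8.4 kcal/mol with the median added gives 11.2 kcal/mol, 0.0 kcal/mol from the 11.2 kcal/mol at B3LYP-D3(BJ)/def2-TZVP: within that allowance.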